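Notes for later, one step only, redone from the structures. Start at the reactant end of the path, with every bond still as drawn in the two molecules: `COC[C:5](=[O:2])[CH:3]=[C:4]=[O:1].C[C:7]#[CH:9]>>COC[c:5]1[o:2][c:7](C)[cH:9][c:4](=[O:1])[cH:3]1`.

As drawn, from left to right, this step is a [4+2] cycloaddition of an alpha-oxoketene with an alkyne to a 4H-pyran-4-one.

Left-hand molecule: `COC[C:5](=[O:2])[CH:3]=[C:4]=[O:1]`. Reading along the chain, a methyl group sits on an ether oxygen, that oxygen sits on a methylene carbon, and the methylene carbon sits on C5. Together these make a methoxymethyl group on C5. C5 is the ketone carbon, double-bonded to O2 and single-bonded to C3. C3 carries one hydrogen and is double-bonded to C4, and C4 is double-bonded to O1. That last stretch is the ketene unit. The atoms to keep in mind are the chain O2, C5, C3, C4.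

Other molecule: `C[C:7]#[CH:9]`, which is propyne. C7 is the inner alkyne carbon and carries the methyl group. C9 is the end carbon and carries one hydrogen.

Now the bonds. Two bonds form, O2-C7 and C4-C9, and nothing breaks as drawn. The ketone oxygen O2 goes onto the methyl-bearing alkyne carbon, and the ketene carbon C4 goes onto the hydrogen-bearing one. The two ends of the chain are now linked through C7 and C9, so a six-membered ring closes. Walking round it gives O2, C5, C3, C4, C9, C7, and the drawn product is `COCc1cc(=O)cc(C)o1`.

Inside that ring the drawn bonds shift. O2-C5 drops to a single bond. C5-C3 rises to a double bond. C3-C4 drops to a single bond. C7-C9, a triple bond in the alkyne, stands as a double bond in the ring. C4 keeps O1 as a carbonyl oxygen in the drawing.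

What the reacting atoms bear, as drawn: C5 has the methoxymethyl group and C7 has the methyl group, and these two ring carbons flank O2 in the product. C3 and C9 each have one hydrogen, and these two flank the carbonyl carbon C4.

A bond's progress is the share made of its change in Wiberg bond order from end to end of the path; the energies, electronic, in the gas phase, at B3LYP-D3(BJ)/def2-SVP, count from the complex of the two partners. The barrier comes to 18.6 kcal/mol, the reaction energy to -55.4 kcal/mol. The saddle point has O2-C7 at 2.31 Å (bond order 0.13) and C4-C9 at 2.02 Å (bond order 0.38). At the saddle point the two forming bonds have come 24% of their way on the mean; its class, 244 steps computed alike, has a median of 24%, with eight of ten from 15% to 27%: this step lies inside that span. Halved at the median of their reaction energies, -58.4 kcal/mol, these steps show a median of 23% at the saddle points of the more downhill half and of 25% in the other half: in this class the bonds have come less far at the saddle points of the more downhill steps; this step is of the less downhill half. Beside two other classes computed alike, from the most downhill on, each with its median reaction energy and the median of how far the bonds have come at its saddle points: this step's class, 244 steps: -58.4 kcal/mol, 24%; a four-electron ring opening of a 2H-oxete, 216 steps: -27.6 kcal/mol, 48%; a ring opening of an aziridine to an azomethine ylide, 51 steps: -1.2 kcal/mol, 58%. Over the steps of this step's class the bond in O2-C7's place is the further along at the saddle point in 0 of every 100, the one in C4-C9's place in 67; in 33 the two are level or no call can be made; in this step C4-C9 is the further along. Eight of ten or more of the steps of this step's class keep within 9 points of its median; allow for as much on a next step of the class; less far the more downhill that next step is. At the more reliable ωB97M-V/def2-TZVP the median reaction energy for the ring opening of an aziridine to an azomethine ylide would be about +7 kcal/mol in place of -1.2 kcal/mol, so over half of the steps counted for it are uphill, not downhill.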